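On seeing the two structures, the forecaster thought of a cycloaddition in one act, in which a linear three-atom unit would add across a ring double bond. Partner A is `N#C[C:9]#[N+:4][O-:7]`, which bears N4, O7 and C9, and partner B is `C[C:5]1=[CH:8]CCCC1=O`, which bears C5 and C8. As drawn, C9 carries a cyano group and is triply bonded to N4, which bears a formal positive charge, and O7 bears the formal negative charge. In the six-membered ring of the other molecule, C5 carries a methyl group and stands next to the carbonyl carbon. C8 carries only a hydrogen. Two bonds form, C9-C8 and O7-C5, and the product holds a new five-membered ring fused to the old one.

The forecaster reasoned that the two new bonds would not develop to the same extent. It reasoned that C8 should be open to approach and should be the natural electrophilic site of the enone. The carbon end of the three-atom unit was thought to be where that unit's bonding would be most developed. The forecaster argued that C5 would be a less welcoming target for O7, since it carries the methyl group, adjoins the carbonyl group and would become quaternary. The carbon-carbon contact was therefore expected to be the tighter one, and the carbon-oxygen contact was expected to be the longer one. On the barrier, the forecaster judged that two opposing influences would have to be balanced. Additions of this kind should be easy, but the forecaster thought both molecules electron-poor and so expected a mismatched pairing. The making of a quaternary centre was expected to add to the cost. The forecaster assumed that trading a pi bond and the energy of the three-atom unit for two sigma bonds would release energy. It reasoned that this release should place the transition state on the reactant side, with long forming bonds.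

The geometry comes first. At the saddle point the reacting atoms form a ring of five atoms, and the optimised structure shows a C9-C8 distance of 2.19 Å at the transition state. The forecast of 2.18 Å for C9-C8 was 0.01 Å too short, which counts as a hit. The second contact closes the ring through oxygen, and here the calculation finds an O7-C5 distance of 2.49 Å. The forecast of 2.50 Å for O7-C5 was 0.01 Å too long, which counts as a hit. For scale, the finished ring has a C9-C8 distance of 1.52 Å at the product end of the path and an O7-C5 distance of 1.48 Å.

How far the bonding itself has come is a separate question, and it needs a definition: the bond orders are of Wiberg's kind, in the IAO basis and the charges are IAO charges, at B3LYP-D3(BJ)/def2-SVP. By that count, C9-C8 has covered 30% of the way to its product bond order at the transition state, and O7-C5 has covered 17% of the way to its product bond order. The vibration that carries the system over the saddle point has a single imaginary frequency of 388i cm-1. In summary of the two contacts, on average the two forming bonds stand at 24% of their change in bond order at the transition state. On the position of the saddle point along the path, the blind forecast that the transition state would be early holds: the saddle point is early.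

The energies remain, and their convention is stated once: barriers are counted from the complex of the two partners; unless something else is named they are given in electronic energy, in the gas phase, at ωB97M-V/def2-TZVP//B3LYP-D3(BJ)/def2-SVP. The product side of the path lies at a -45.1 kcal/mol reaction energy in electronic energy between the minima at the two ends of the path at ωB97M-V/def2-TZVP//B3LYP-D3(BJ)/def2-SVP in the gas phase. The cost of reaching the saddle point can be divided between the two molecules, and the electronic distortion energy of partner B at B3LYP-D3(BJ)/def2-SVP in the gas phase, 4.5 kcal/mol, is smaller than that of partner A, 19.8 kcal/mol. Against these costs stands an electronic interaction energy of -16.0 kcal/mol between the two distorted partners at the transition state at B3LYP-D3(BJ)/def2-SVP in the gas phase. For the climb itself the computed result is a barrier in electronic energy above the complex of the two partners at ωB97M-V/def2-TZVP//B3LYP-D3(BJ)/def2-SVP in the gas phase that comes to 15.5 kcal/mol. The blind forecast of 14.0 kcal/mol for the barrier in electronic energy above the complex of the two partners at ωB97M-V/def2-TZVP//B3LYP-D3(BJ)/def2-SVP in the gas phase was 1.5 kcal/mol too low, which counts as a hit.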